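`O=[C:4]=[CH2:8].C[C:1]#[C:5]c1ccco1`

Groups first, straight off the drawing. The ketene has two reacting carbons: C4 is the central one, double-bonded to the oxygen and to C8, and C8 is a methylene end with two hydrogens. The alkyne has two different ends. C1 carries a methyl group. C5 carries a furan ring, attached through the ring carbon next to the ring oxygen. The furan is a five-membered ring with one oxygen in it.

Reaction as drawn: `O=[C:4]=[CH2:8].C[C:1]#[C:5]c1ccco1>>C[C:1]1=[C:5](c2ccco2)[C:4](=O)[CH2:8]1`.

The step drawn here, read from left to right, is a [2+2] cycloaddition of a ketene with an alkyne to a cyclobutenone.

Now the bookkeeping. Two bonds form, each joining a ketene carbon to an alkyne carbon: C8-C1 and C4-C5. The drawing fixes the pairing, so the methylene end of the ketene goes to the methyl-bearing alkyne carbon, and the central ketene carbon goes to the furan-bearing one. C8-C4 drops to a single bond. C5-C1 goes from triple to double as drawn. Nothing moves in the way of hydrogens: C8 has two on both sides of the arrow, and the methyl group stays whole. The carbon-oxygen double bond at C4 is drawn the same on both sides as well.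

What is new in the product is a four-membered ring made of C1, C5, C4 and C8. C4 is now a ring ketone carbon, bonded to C5 and C8, and C8 is a ring methylene. The ring double bond joins C1, with its methyl group, to C5, with its furan ring.

Electronic energies in the gas phase, barriers from the separated molecules; both levels on geometries from B3LYP-D3(BJ)/def2-SVP. At M06-2X/def2-TZVP this step's barrier is 30.1 kcal/mol, at ωB97M-V/def2-TZVP 28.4 kcal/mol: a move by -1.7 kcal/mol. Of its class 70 steps are computed alike: for them that move has a median of -0.8 kcal/mol, and eight of ten lie between -1.5 kcal/mol and +0.3 kcal/mol: this step lies under the lower end of that span. Add the class's median to a barrier at M06-2X/def2-TZVP: in eight of ten or more of these steps the sum lay within 1.1 kcal/mol of the barrier at ωB97M-V/def2-TZVP; on a next step of the class allow for as much. For this step too the sum came within the allowance: 29.3 kcal/mol, 0.9 kcal/mol from its barrier at ωB97M-V/def2-TZVP; the allowance is the longer of the span's two sides, so a step beyond the span's nearer end can still lie within the allowance; with nothing added the two barriers lie 1.7 kcal/mol apart; this step is one of the 70 steps counted.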